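`COc1cccc([C:6]#[C:2][CH2:7][S:1][CH:4]=[CH2:8])c1`

On C6 sits the aryl ring with its meta methoxy group, and C6 and C2 are the two alkyne carbons. C2 is joined to the methylene C7, C7 to sulfur S1, and S1 carries the vinyl group, with C4 bonded to sulfur and C8 at the terminal end. We write the step on the board as `COc1cccc([C:6]#[C:2][CH2:7][S:1][CH:4]=[CH2:8])c1>>COc1cccc([C:6]([CH2:8][CH:4]=[S:1])=[C:2]=[CH2:7])c1`. The step drawn here, read from left to right, is a propargyl Claisen-type [3,3]-sigmatropic rearrangement to an allene. Reading across, C8-C6 forms and S1-C7 breaks, and the reacting atoms form a ring of six atoms at the transition state. C4-S1 rises to a double bond, C7-C2 rises to a double bond, C6-C2 drops from a triple to a double bond, and C8-C4 drops to a single bond.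

What should the climb cost? The forecaster reasoned that the linear alkyne must bend, and that this would make the step harder. It reasoned that the sulfur-carbon bond was long and weak, so breaking it should be cheap. The aryl group would stabilise the developing allene carbon slightly. The forecaster concluded that the barrier should come out a little reduced overall.

And the balance of the step? One would expect the thioaldehyde to be high in energy, with a weak carbon-sulfur double bond. The forecaster reasoned that the remaining bond changes would roughly cancel. It concluded that the poor thiocarbonyl would make the step endothermic.

Now we need a convention for energies. Unless something else is named, barriers are counted from the reactant at its lowest located minimum and given in electronic energy, in the gas phase, at ωB97M-V/def2-TZVP//B3LYP-D3(BJ)/def2-SVP. The calculation gives a barrier of 29.0 kcal/mol in electronic energy above the reactant at its lowest located minimum at ωB97M-V/def2-TZVP//B3LYP-D3(BJ)/def2-SVP in the gas phase. The blind forecast of 27.0 kcal/mol for the barrier in electronic energy above the reactant at its lowest located minimum at ωB97M-V/def2-TZVP//B3LYP-D3(BJ)/def2-SVP in the gas phase turned out 2.0 kcal/mol too low, which counts as a hit.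

Let us walk through the kinds of energy from there. With zero-point energy we stand at a barrier of 28.3 kcal/mol in electronic energy with zero-point energy above the reactant at its lowest located minimum at ωB97M-V/def2-TZVP//B3LYP-D3(BJ)/def2-SVP in the gas phase. The enthalpy of activation is the difference in enthalpy between the saddle point and the reactant, which puts the thermal terms on top of the zero-point energy. Here we have a barrier of 27.6 kcal/mol in enthalpy above the reactant at its lowest located minimum at ωB97M-V/def2-TZVP//B3LYP-D3(BJ)/def2-SVP in the gas phase. Free energy brings us to a barrier of 30.7 kcal/mol in free energy (harmonic, 1 atm) above the reactant at its lowest located minimum at ωB97M-V/def2-TZVP//B3LYP-D3(BJ)/def2-SVP in the gas phase. Treating the low modes after Grimme, we reach a barrier of 29.6 kcal/mol in free energy (low modes after Grimme, 1 atm) above the reactant at its lowest located minimum at ωB97M-V/def2-TZVP//B3LYP-D3(BJ)/def2-SVP in the gas phase.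

Now we keep the structures and vary the method. One set of structures, the saddle point and the minima on both sides as optimised at B3LYP-D3(BJ)/def2-SVP, gives a barrier in electronic energy above the reactant at its lowest located minimum in the gas phase of 22.7 kcal/mol at B3LYP-D3(BJ)/def2-SVP, 24.2 kcal/mol at PBE0-D3(BJ)/def2-SVP, 25.0 kcal/mol at PBE0-D3(BJ)/def2-TZVP, 28.4 kcal/mol at ωB97X-D/6-311+G(d,p) and 29.0 kcal/mol at ωB97M-V/def2-TZVP.

Continuum solvent comes last. At B3LYP-D3(BJ)/def2-SVP, in electronic energy, the SMD (solvation model based on density) continuum model of acetonitrile in place of the gas phase moves the barrier, counted from the reactant at its lowest located minimum, by 0.0 kcal/mol: the two values count as about the same.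

Where does the step lead? The path ends on a reaction energy of -4.1 kcal/mol in electronic energy between the minima at the two ends of the path at ωB97M-V/def2-TZVP//B3LYP-D3(BJ)/def2-SVP in the gas phase. The blind forecast of 4.0 kcal/mol for the reaction energy in electronic energy between the reactant and the product, each at its lowest located minimum at ωB97M-V/def2-TZVP//B3LYP-D3(BJ)/def2-SVP in the gas phase turned out 7.4 kcal/mol too high.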